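Look at the groups around the reacting atoms in this reaction: `COC(=O)[C:3]#[N+:4][N-:1]C.C=[C:6]=[CH2:5]>>C=[C:6]1[C:3](C(=O)OC)=[N:4][N:1](C)[CH2:5]1`. The step drawn here, read from left to right, is a 1,3-dipolar cycloaddition of a nitrile imine to an alkene. What sits at the carbon end of the nitrile imine? C3 carries a methyl ester group, with the carbonyl carbon bonded straight to C3. At the other end, N1 carries a methyl group and the formal negative charge, and N4, bonded to both C3 and N1, carries the formal positive charge. And the partner? It is allene, three carbons in a row joined by two double bonds, with no substituent: C6 is the central carbon and C5 one of its two methylene ends. Which bonds must change? Two bonds form: C3-C6 joins the ester-bearing carbon to the central allene carbon, and N1-C5 joins the methyl-bearing nitrogen to the methylene end. C3-N4, drawn triple in the reactant, is drawn double in the product, and C6-C5 drops to a single bond. The product, uncharged as drawn, is a five-membered ring of C3, N4, N1, C5 and C6, and the second methylene end stands outside that ring, double-bonded to C6. The barriers told here are electronic energies, all at B3LYP-D3(BJ)/def2-SVP; every barrier is taken from the separated molecules; no structure was relaxed in a solvent model: each such model acts on the gas-phase geometries as they are. This step's barrier stands at 6.1 kcal/mol in the gas phase and at 7.1 kcal/mol in a conductor-like polarizable continuum model of toluene, a shift of +1.0 kcal/mol with the change of medium. With 217 steps of this class counted, the shifts centre on a median of +1.2 kcal/mol, with eight of ten inside +0.8 kcal/mol to +1.7 kcal/mol; this step is one of the counted; it lies within that span. When a further step of the class is taken up, add 1.2 kcal/mol to the value in the gas phase, and the result estimates that step's barrier in the conductor-like model of toluene; the margin that goes with the estimate is 0.5 kcal/mol, the span's greatest distance from the median; the margin speaks of the shift alone and leaves open whether the continuum model is right. On the present step 6.1 kcal/mol plus 1.2 kcal/mol comes out at 7.3 kcal/mol; in the conductor-like model of toluene the calculation finds 7.1 kcal/mol; the two lie 0.2 kcal/mol apart, inside the margin; without the 1.2 kcal/mol of the rule the gap is 1.0 kcal/mol.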